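`O=[C:9]1[O:11][C@H:6]2[CH:10]=[CH:4][C@:3]1(Cl)[C:1](c1cccs1)=[CH:7]2>>O=[C:9]=[O:11].Cl[c:3]1[cH:4][cH:10][cH:6][cH:7][c:1]1-c1cccs1`

`CO[C@:3]12[CH:4]=[CH:10][C@H:6]([O:11][C:9]1=O)[CH:7]=[C:1]2c1cccs1>>CO[c:3]1[cH:4][cH:10][cH:6][cH:7][c:1]1-c1cccs1.O=[C:9]=[O:11]`

The pair shown is made of two reactions of a single class: from left to right as drawn, a retro-Diels-Alder loss of carbon dioxide from the bicyclic adduct of a 2-pyrone and an alkyne each time.

Same in the chloro member and the methoxy member: the left-hand side is one molecule, a bicyclic lactone with a thienyl ring on C1, and the right-hand side is two molecules, carbon dioxide and a substituted benzene that carries the thienyl ring. The atom labels match across the two reactions, so the bond changes go down once for both.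

Left-hand side: the bridgeheads are C3 and C6. Three bridges link them: C9 and O11; C4 and C10, joined by a double bond; C1 and C7, joined by a double bond. The carbonyl carbon C9 sits on C3, and the ring oxygen O11 sits on C6.

C3-C9 breaks and C6-O11 breaks. No new bond joins two atoms that were unbonded on the left. C9 and O11 end up in carbon dioxide, where O11-C9 rises to a double bond. C1, C3, C4, C10, C6 and C7 make up the benzene ring. There C3-C4, C3-C1, C10-C6 and C6-C7 gain double-bond character, and the double bonds C4-C10 and C1-C7 become ring bonds of the benzene.

The one changed group is on C3: a chlorine atom in the chloro member, a methoxy group bound through its oxygen in the methoxy member. On the left it sits on a bridgehead, directly on an atom whose bonds change. On the right it sits on the benzene carbon C3, next to C1, the carbon with the thienyl ring.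

Which member has the lower, that is the more negative, reaction energy is said only for differences above 1.0 kcal/mol; the same structures, those optimised at B3LYP-D3(BJ)/def2-SVP, are used at both levels; the four reaction energies are electronic energies, computed for the gas phase; one definition serves both members: right-hand side less left-hand side, taken between the separate, relaxed molecules of the two sides.

At B3LYP/def2-SVP the chloro member shows a reaction energy of -57.3 kcal/mol, the methoxy member one of -58.8 kcal/mol; the difference comes to 1.5 kcal/mol, and the lower value belongs to the methoxy member.

The chloro member's reaction energy at B3LYP-D3(BJ)/def2-SVP amounts to -51.2 kcal/mol, the methoxy member's to -51.6 kcal/mol; neither is named as the lower, since 0.4 kcal/mol is too close to call.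

Run the methoxy member's reaction forwards and the chloro member's backwards, on paper: the energy of that exchange is the methoxy member's reaction energy less the chloro member's.

The chloro member's reaction energy shifts by +6.1 kcal/mol between B3LYP/def2-SVP and B3LYP-D3(BJ)/def2-SVP; the methoxy member's shifts by +7.2 kcal/mol; the difference reads -1.5 kcal/mol at B3LYP/def2-SVP and -0.4 kcal/mol at B3LYP-D3(BJ)/def2-SVP and so changes by 1.1 kcal/mol.

Within the class (326 counted pairs from 245 reactions), by size, reaction energies shift by 5.8 kcal/mol in the median and differences change by 0.2 kcal/mol; eight in ten differences change by no more than 0.4 kcal/mol; of 248 pairs with a lower member at B3LYP/def2-SVP, that member is still the lower at B3LYP-D3(BJ)/def2-SVP in 236, the other one in none, and the call is too close in 12; this pair is part of that count.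

Looking ahead to the next pair of this class, take the difference as it stands at B3LYP/def2-SVP and use that value at B3LYP-D3(BJ)/def2-SVP: eight pairs out of ten stay within 0.4 kcal/mol; the ranking is kept in 236 of 248 ranked pairs; the 0.2 kcal/mol of a difference compares with 5.8 kcal/mol for a reaction energy on its own: at least double; the 0.4 kcal/mol reflects how the differences scatter, not how accurate either level is.

In this pair the difference changes by 1.1 kcal/mol, outside the rule's 0.4 kcal/mol; the methoxy member lies lower at B3LYP/def2-SVP, while at B3LYP-D3(BJ)/def2-SVP no lower member can be named.

How often such an estimate holds was counted on some computed cases of the class; for further cases it may hold less often.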